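Start with the groups on the reacting atoms, which you can read straight off the drawing: `Fc1c(F)c(F)c([N:8]=[N+:4]=[N-:7])c(F)c1F.CN(C)C(=O)[C:2]#[N:6]>>CN(C)C(=O)[c:2]1[n:8](-c2c(F)c(F)c(F)c(F)c2F)[n:4][n:7][n:6]1`. As drawn, from left to right, this step is a 1,3-dipolar cycloaddition of an organic azide to a cyano group.

What do you see on the left? The first molecule is pentafluorophenyl azide: a benzene ring carrying five fluorines, and on its sixth carbon a chain of three nitrogens. N8 is the nitrogen bonded to the ring, N4 is the middle nitrogen with the formal plus charge, and N7 is the end nitrogen with the formal minus charge. The second molecule is a cyano group attached to the carbonyl carbon of a dimethylamide group. C2 is the cyano carbon, and the carbonyl carbon stands right next to it. N6 is the cyano nitrogen, joined to C2 by a triple bond and bearing nothing else.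

Which atoms meet? Read the labels across the arrow. Two bonds form between the molecules. N8, the nitrogen with the fluorinated ring on it, meets C2, and N8-C2 forms. At the other end of the azide, N7 meets N6, and N7-N6 forms.

What does the product hold that is new? It holds a five-membered ring of one carbon and four nitrogens, drawn aromatic, with the formal charges gone. In that ring, N8 bears the pentafluorophenyl group and C2 bears the dimethylamide carbonyl, on neighbouring ring atoms.

Gas phase, electronic energies, barriers from the separated molecules; the geometries come from B3LYP-D3(BJ)/def2-SVP. The barrier of this step: 15.0 kcal/mol at B3LYP-D3(BJ)/def2-SVP; 19.6 kcal/mol at B3LYP-D3(BJ)/def2-TZVP; the move, +4.6 kcal/mol. The moves of 31 steps computed alike in its class have the median +5.4 kcal/mol; eight of ten of those steps lie between +4.5 kcal/mol and +7.5 kcal/mol: this step lies inside that span. Take the barrier at B3LYP-D3(BJ)/def2-SVP of a next step computed alike and add the median of its class; the barrier at B3LYP-D3(BJ)/def2-TZVP should lie within 2.1 kcal/mol of that: in the class itself that held for eight of ten or more of the steps. Left as they are, this step's two barriers are 4.6 kcal/mol apart; after the median is added the sum, 20.4 kcal/mol, stands 0.8 kcal/mol away, within the allowance. The 31 steps counted include this step.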